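`[H]/N=[C:7](/C)[CH2:8][CH:4](C)[NH2:2]`

The bonds to make and break all sit among C7, C8, C4 and N2 in `[H]/N=[C:7](/C)[CH2:8][CH:4](C)[NH2:2]>>C[CH:4]=[CH2:8].[H]/N=[C:7](/C)[NH2:2]`. What changes in this step is this: a carbon-nitrogen bond forms, a carbon-carbon bond breaks, a carbon-nitrogen bond breaks and a carbon-carbon single bond becomes a double bond; the class of this step holds steps that start from one molecule, taken from two public data sets and computed anew, that share one pattern of such changes with it. In the steps of one class the same bonds change and the same ones share an atom; the members have at most 10 non-hydrogen atoms. C7-N2 is the new bond, C8-C7 and C4-N2 break, and C4-C8 rises to a double bond. The reactant, `[H]/N=[C:7](/C)[CH2:8][CH:4](C)[NH2:2]`, is an open-chain amino imine with five carbons in its chain. C7 is the imine carbon: it carries a methyl group and a double bond to a nitrogen with one hydrogen, and its remaining bond goes to the methylene carbon C8. C8 is bonded on its other side to C4, a methine carbon with a methyl group and the amino group, whose nitrogen is N2. At the saddle point the reacting atoms C7, C8, C4 and N2 form a ring of four atoms. One molecule gives two. Propene, `[CH2:8]=[CH:4]C`, has its new double bond at C4-C8, with C4 bearing the methyl group and one hydrogen and C8 as the methylene end. Acetamidine, `[H]/N=[C:7](/C)[NH2:2]`, has the new C7-N2 bond, and C7 now bears the methyl group, the imine nitrogen and the amino nitrogen N2. Electronic energies in the gas phase, barriers from the minimum at the reactant end of the path; both levels on geometries from B3LYP-D3(BJ)/def2-SVP. 77.0 kcal/mol at M06-2X/def2-TZVP, 77.3 kcal/mol at ωB97M-V/def2-TZVP: this step's barrier moves by +0.3 kcal/mol between the two. Over 419 steps of the class, computed alike, that change has a median of +0.1 kcal/mol; its middle eight tenths run from -1.2 kcal/mol to +1.2 kcal/mol: this step lies inside that span. A small median move, +0.1 kcal/mol: the allowance is what to mind; take the barrier at M06-2X/def2-TZVP of a next step computed alike and add the median of its class; the barrier at ωB97M-V/def2-TZVP should lie within 1.3 kcal/mol of that: eight of ten or more of the counted steps lay inside. With nothing added this step's barriers at M06-2X/def2-TZVP and at ωB97M-V/def2-TZVP lie 0.3 kcal/mol apart; the class's median added gives a sum of 77.1 kcal/mol, 0.2 kcal/mol away: within the allowance. This step belongs to the 419 steps counted.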